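What does it cost to reach the transition state of the step drawn here? The step, as drawn: `[O:8]([C:4](C)=[O:9])[C@:2]1(COc2cc(OC)cc(c2C1=O)O)[CH2:7]c1ccc(cc1)OC>>c1(c2c(cc(c1)OC)OC/[C:2](=[CH:7]\c1ccc(OC)cc1)C2=O)O.C[C:4](=[O:8])[OH:9]`. As drawn, the step is a loss of acetic acid from an acetate.

Read the two sides against each other. In the reactant, C2 carries the acetate through O8 and also a ring carbonyl group; its neighbour C7 is a methylene carbon bearing H7 and a benzene ring with a methoxy group. In the products, the former H7 sits on O9, the former carbonyl oxygen of the acetate, and C2 and C7 share a double bond. One bond forms, O9-H7. Two break, C2-O8 and C7-H7. Beyond those, C7-C2 rises to a double bond, O8-C4 becomes a double bond, and C4-O9 turns into a single bond.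

Where does H7 stand between C7 and O9 in the transition state, and how long is C2-O8 there? The reactant has C2-O8 of length 1.43 Å at the start of the path and a C7-H7 distance of 1.09 Å at the path's start. The transition state has O9-H7 measuring 1.25 Å and C2-O8 at 1.89 Å and C7-H7 at 1.36 Å. The acid among the products has O9-H7 at 0.99 Å at the product end.

How much bonding remains in each of these contacts? Here, bond orders are Wiberg's, by GFN2-xTB. The two contacts of H7 show a C7-H7 bond order of 0.39 in the transition state and an O9-H7 bond order of 0.41. At C2, the calculation finds a C2-O8 bond order of 0.38. And what of the three bonds drawn with a changed order? At C4, the saddle point has an O8-C4 bond order of 1.44 and a C4-O9 bond order of 1.43. Between the two carbons of the drawn double bond, the same structure has a C7-C2 bond order of 1.30.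

Now the opening question can be taken up. A neural network potential named OrbMol v2 supplied both geometries and energies. The potential imitates ωB97M-V/def2-TZVPD. Every electronic energy includes a correction from a small network trained on like steps at the potential's target DFT level. Barriers count from the minimum on the reactant side, in gas-phase free energy (1 atm, 298 K, low modes after Grimme). How high, then, is this step? It needs an activation barrier of 44.0 kcal/mol. And where do the products lie? The calculation assigns the step a reaction energy of -3.0 kcal/mol from start to end of the path, the products staying together as one complex. A single starting conformer stands behind the barrier. Not drawn is a hydrogen bond at the end, from the former H7 to a carbonyl oxygen. The correction enters the electronic energy only, and the thermal terms are the potential's own.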